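`C[CH:1]([CH:8]=O)[C:6](=O)[O:7]N`

Which bonds have to be made and broken among C8, O7, C1 and C6? You read them off the reaction as drawn: `C[CH:1]([CH:8]=O)[C:6](=O)[O:7]N>>C[CH:1]=[C:6]=O.N[O:7][CH:8]=O`. The bonds that change in this step: a carbon-oxygen bond forms, a carbon-carbon bond breaks, a carbon-oxygen bond breaks and a carbon-carbon single bond becomes a double bond; the members of its class, steps that start from one molecule, drawn from two public data sets and recomputed here, share this pattern. In the steps of one class the same bonds change and the same ones share an atom; the members have at most 10 non-hydrogen atoms.

Look at the molecule you start from. What does C1 carry? It carries a methyl group, one hydrogen, the formyl carbon C8 and the carbonyl carbon C6. C8 bears one hydrogen and a doubly bonded oxygen. C6 bears a doubly bonded oxygen and the single-bonded O7, and O7 bears an amino group, through a bond between oxygen and nitrogen.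

Now, what changes between these atoms? C8-O7 forms, joining the formyl carbon to the oxygen held by C6. C1-C8 breaks, and C6-O7 breaks. C1-C6 rises to a double bond. At the saddle point, the reacting atoms C1, C6, O7 and C8 form a ring of four atoms.

What comes out? You get two molecules. One is methylketene, in which C6 carries two double bonds, one to C1 and one to its oxygen. The other is a formate ester of hydroxylamine, in which the formyl carbon C8 now bears O7.

Gas phase, electronic energies, barriers from the minimum at the reactant end of the path; the geometries come from B3LYP-D3(BJ)/def2-SVP. The barrier of this step: 57.9 kcal/mol at B3LYP/def2-SVP; 57.2 kcal/mol at B3LYP-D3(BJ)/def2-SVP; the move, -0.7 kcal/mol. The class's own record, 343 steps computed alike: a median move of -0.1 kcal/mol, eight of ten from -0.8 kcal/mol to +0.4 kcal/mol: this step lies inside that span. From B3LYP/def2-SVP to B3LYP-D3(BJ)/def2-SVP the class hardly moves in the median, by -0.1 kcal/mol; a next step of this class computed alike is best given the allowance: 0.7 kcal/mol around its barrier at B3LYP/def2-SVP with the median added, which held for eight of ten or more of the counted steps. 0.7 kcal/mol is this step's miss with nothing added, 0.6 kcal/mol its miss with the median added (57.9 kcal/mol gives 57.8 kcal/mol, against 57.2 kcal/mol at B3LYP-D3(BJ)/def2-SVP); the second is within the allowance. This step is itself among the 343 steps counted.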